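Groups at the reacting atoms come straight off the drawing: `C[Si](C)(C)[N:2]=[N+:5]=[N-:9].COC(=O)OC[C:3]#[CH:8]>>COC(=O)OC[c:3]1[n:9][n:5][n:2]([Si](C)(C)C)[cH:8]1`. The step drawn here, read from left to right, is a 1,3-dipolar cycloaddition of an azide to an alkyne.

On the azide `C[Si](C)(C)[N:2]=[N+:5]=[N-:9]`, the trimethylsilyl group sits on N2, the end nitrogen of the chain N2, N5, N9: silicon carries three methyl groups and is bonded directly to N2. N5, in the middle, has the formal plus charge, and N9, at the free end, has the formal minus charge. The alkyne `[CH:8]#[C:3]COC(=O)OC` is terminal. C8 is the end carbon and carries one hydrogen. C3 carries a methylene group, whose oxygen belongs to a methyl carbonate.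

The labels say which end meets which. N2, the silylated nitrogen, forms its new bond to C8, the carbon with the hydrogen, and N9 forms its new bond to C3, the carbon with the carbonate chain. The order of C8-C3 goes down from the triple bond of the alkyne, and the orders of N2-N5 and N5-N9 go down from the double bonds of the azide. At the saddle point, N2, N5, N9, C3 and C8 make up a ring of five atoms.

New in the product is the triazole ring. N2 now bears the silicon and two ring neighbours, C8 bears its hydrogen, C3 bears the methylene chain, and N5 and N9 bear nothing outside the ring.

Geometries from B3LYP-D3(BJ)/def2-SVP; on them electronic energies in the gas phase, barriers from the complex of the two partners. -1.9 kcal/mol: by so much this step's barrier moves from M06-2X/def2-TZVP, 28.2 kcal/mol, to ωB97M-V/def2-TZVP, 26.3 kcal/mol. In its class 93 steps are computed alike, median move -2.4 kcal/mol; eight of ten are found in the span from -2.8 kcal/mol to -1.9 kcal/mol: this step lies at the upper edge of that span. On a next step computed alike the M06-2X/def2-TZVP barrier and the class's median together estimate the barrier that ωB97M-V/def2-TZVP would give, allowance 0.5 kcal/mol: the sum lay that near in eight of ten or more of the steps counted. If nothing is added, this step's barrier at M06-2X/def2-TZVP is 1.9 kcal/mol off the one at ωB97M-V/def2-TZVP; after the median is added the sum, 25.8 kcal/mol, stands 0.5 kcal/mol away, within the allowance. This step belongs to the 93 steps counted.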